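The bonds to make and break stand labelled in this reaction: `C[C:6](C)([CH:9]=O)[C@@H:1](N)O>>C[C:6](C)=[C:1](N)O.O=[CH2:9]`. A class here gathers steps in which the same bonds change; in this step a carbon-hydrogen bond forms, a carbon-carbon bond breaks, a carbon-hydrogen bond breaks and a carbon-carbon single bond becomes a double bond; its fellow members are steps that start from one molecule, from two public data sets, recomputed here. Membership goes by the changing bonds and by which of them share an atom, not by what else the molecule bears; the largest member has 10 non-hydrogen atoms. C9-H1 is the one bond to make, and C1-H1 and C6-C9 are the two to break. The reactant `C[C:6](C)([CH:9]=O)[C@@H:1](N)O` is a single open-chain molecule, an aldehyde with a chain of three carbons, C9, C6 and C1. The aldehyde carbon C9 has a double bond to oxygen and one hydrogen of its own, and it is joined to C6. C6 is a quaternary carbon: it bears two methyl groups, C9 and C1, and it has no hydrogen. C1 is a stereocentre that bears an amino group, a hydroxyl group and H1, so one carbon holds both nitrogen and oxygen. H1 is the atom shared by the two changing carbon-hydrogen bonds. At the saddle point, C1, H1, C9 and C6 form a ring of four atoms. Two molecules come out of the step. C9 ends up in formaldehyde `C=O`, with the former H1 beside the hydrogen it already bore. C6-C1 rises to a double bond in `C[C:6](C)=[C:1](N)O`, where C6 bears the two methyl groups and C1 the amino and hydroxyl groups, and the stereocentre at C1 is gone. Gas phase, electronic energies, barriers from the minimum at the reactant end of the path; the geometries come from B3LYP-D3(BJ)/def2-SVP. -0.5 kcal/mol: by so much this step's barrier moves from M06-2X/def2-TZVP, 63.0 kcal/mol, to ωB97M-V/def2-TZVP, 62.5 kcal/mol. Among the 309 steps of its class computed alike the median move is +0.2 kcal/mol; between -1.6 kcal/mol and +1.3 kcal/mol lie eight of ten: this step lies inside that span. A small median move, +0.2 kcal/mol: the allowance is what to mind; what carries over to a next step computed alike is the barrier at M06-2X/def2-TZVP plus the class's median, with an allowance of 1.8 kcal/mol, as an estimate of the barrier at ωB97M-V/def2-TZVP: in the class itself that held for eight of ten or more of the steps. Left as it stands, this step's 63.0 kcal/mol at M06-2X/def2-TZVP lies 0.5 kcal/mol from its barrier at ωB97M-V/def2-TZVP; adding the median gives 63.2 kcal/mol and leaves 0.7 kcal/mol: within the allowance; on this step the median added makes the miss larger, not smaller. This step is one of the 309 steps counted.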